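`COc1ccc([CH:7]=[N+:5]=[N-:1])cc1.FC(F)(F)OC[C:6]#[CH:2]`

Five atoms make up the ring in which the bonds change: C7, N5 and N1 from the diazo compound, C2 and C6 from the alkyne. The reaction as drawn is `COc1ccc([CH:7]=[N+:5]=[N-:1])cc1.FC(F)(F)OC[C:6]#[CH:2]>>COc1ccc([C@@H:7]2[N:5]=[N:1][CH:2]=[C:6]2COC(F)(F)F)cc1`. As drawn, from left to right, this step is a 1,3-dipolar cycloaddition of a diazo compound to an alkyne.

Start on the left. C7 carries one hydrogen and the benzene ring with its methoxy group, and it is joined to N5, which is bonded to both C7 and the end nitrogen N1. N5 carries the formal plus charge, N1 the formal minus charge. The partner is a terminal alkyne: C2 carries the hydrogen, and C6 carries the methylene group that leads through oxygen to the trifluoromethyl group.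

Now the right side. The five atoms are closed into one ring. Two bonds form, C7-C6 and N1-C2. C7 is a ring carbon with four single bonds, bearing its hydrogen and the benzene ring. C7-N5 drops to a single bond. The triple bond between C6 and C2 is drawn as a double bond in the ring. N5 and N1 are joined by a double bond, and neither nitrogen carries a formal charge. C6 keeps the methylene side chain, and C2 keeps its hydrogen.

For the numbers that come from the calculation, here the level is B3LYP-D3(BJ)/def2-SVP in the gas phase, energies are told in electronic energy and a barrier is measured from the complex of the two partners, save where something else is named, and the bond orders are of Wiberg's kind, in the IAO basis.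

Where on the path does the transition state lie? 34% of the stretch of the path in which the bonds change lies before the transition state. Look at the pairs C7 and C6, N1 and C2 at that spot: 34% into the stretch of the path in which the bonds change, the electronic energy at B3LYP-D3(BJ)/def2-SVP in the gas phase stands at 18.9 kcal/mol above the complex of the two partners; C7-C6 is 2.29 Å long (bond order 0.28), N1-C2 is 2.23 Å long (0.29).

How high does the climb go? The calculation gives an 18.9 kcal/mol barrier at B3LYP-D3(BJ)/def2-SVP in the gas phase, in electronic energy, above the complex of the two partners. Beside it stands a 20.8 kcal/mol barrier at ωB97M-V/def2-TZVP//B3LYP-D3(BJ)/def2-SVP in the gas phase, in electronic energy, above the complex of the two partners.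

How far have the two new bonds come at that point? At the transition state the two forming bonds stand, on average, at 27% of their change in bond order; under 40% counts as early and over 60% as late, so it is early; the per cent of the stretch measures something else, the place on the way. Along the path the bonds change in one stage.

Now come back to the same atoms, C7 and C6, N1 and C2: 73% into the stretch of the path in which the bonds change, the electronic energy at B3LYP-D3(BJ)/def2-SVP in the gas phase stands at 5.6 kcal/mol below the complex of the two partners; C7-C6 is 1.82 Å long (bond order 0.79), N1-C2 is 1.84 Å long (0.78).

At 73% of that stretch the path is not yet at its end: the energy there lies 37.4 kcal/mol above the minimum at the product end of the path. The step carries a reaction energy of -43.0 kcal/mol at B3LYP-D3(BJ)/def2-SVP in the gas phase, in electronic energy, between the minima at the two ends of the path.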